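On the left of `CC[CH:2]=[O+:1][BH-:5](C)C>>CC[CH2:2][O:1][B:5](C)C`, an ethyl group and one unnamed hydrogen sit on C2, while two methyl groups and H5 sit on B5. O1 stands between these two atoms, bonded to C2 and to B5, and bears no group of its own.

What are the two molecules? The reactant `CC[CH:2]=[O+:1][BH-:5](C)C` is one neutral molecule, the adduct of propanal and dimethylborane, with the aldehyde oxygen O1 bonded to boron. It is drawn with a double bond between C2 and O1, a formal positive charge on O1 and a formal negative charge on B5. The product `CC[CH2:2][O:1][B:5](C)C` is drawn neutral at every atom. There O1 joins a propyl chain, through C2, to B5 and its two methyl groups.

As drawn, from left to right, this step is a hydride shift from boron to carbon in the Lewis adduct of a borane and a carbonyl compound.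

Which bonds change? H5 starts on B5 and ends on C2. H5-C2 forms and B5-H5 breaks, which makes one bond formed and one broken. C2-O1 drops to a single bond. The bond between B5 and O1 is drawn single on both sides.

What does each reacting atom hold at the two ends? On the left, C2 has three neighbours: the ethyl carbon, its own hydrogen and O1. On the right, H5 is its fourth neighbour, and C2 is the oxygen-bound methylene end of the propyl chain. On the left, B5 has four neighbours: O1, H5 and the two methyl carbons. On the right, it has three. O1 has two neighbours on both sides, C2 and B5.

What passes through the step as drawn? The ethyl group on C2 and the two methyl groups on B5 appear on both sides, and O1 stays bonded to C2 and to B5. H5 moves between two atoms that share O1 as their neighbour.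

Where between these two structures does the saddle point lie, and where does that place this step among its like?

A bond's progress is the share made of its change in Wiberg bond order from end to end of the path; the energies, electronic, in the gas phase, at B3LYP-D3(BJ)/def2-SVP, count from the minimum at the reactant end of the path. The step has a barrier of 11.9 kcal/mol and a reaction energy of -44.8 kcal/mol. The saddle point has H5-C2 at 1.94 Å (bond order 0.09) and B5-H5 at 1.26 Å (bond order 0.80). There the two forming and breaking bonds have come 12% of their way on the mean; in its class, 180 steps computed alike, the median is 11% and eight of ten lie between 4% and 14%: this step lies inside that span. These steps split at their median reaction energy, -37.6 kcal/mol: the more downhill half has its saddle points at a median of 12%, the other half at 9%: 3 points apart, the more downhill half the further along, but step by step the tie is weak (a correlation of -0.23 between reaction energy and progress; short of -0.50): in this class the two halves do not part clearly; this step is of the more downhill half. Beside two other classes computed alike, from the most downhill on, each with its median reaction energy and the median of how far the bonds have come at its saddle points: this step's class, 180 steps: -37.6 kcal/mol, 11%; an uncatalysed four-centre hydrosilylation of an imine, 44 steps: -28.9 kcal/mol, 46%; a 1,3-shift of a silyl group from nitrogen to oxygen, 90 steps: +4.7 kcal/mol, 50%. Within 7 points of the median of this step's class: there lie eight of ten or more of its steps, and so much a next step of the class has to allow for.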